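Notes to self on one cycloaddition, starting from the drawings. The diene `Cl[C:1]1=[CH:3][CH:4]=[CH:2]C1` is a five-membered ring with chlorine on C1, one end of the diene; the other end, C2, carries only hydrogen, and a methylene group links C1 and C2. The partner `[CH2:7]=[CH:8]C=O` has its formyl group on C8, while C7 is a plain methylene end. C1-C7 forms and C2-C8 forms. In the same step C1-C3, C4-C2 and C7-C8 each drop to a single bond, and C3-C4 rises to a double bond. The reacting atoms make a ring of six at the transition state, which is exo with the enal s-cis. The product `O=C[C@H]1C[C@]2(Cl)C=C[C@H]1C2` has chlorine at a bridgehead and the formyl group next to the other bridgehead.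

What would one expect without numbers? The forecaster reasoned that a ring-locked diene should reach the saddle point cheaply. It reasoned that chlorine on C1 pulls density from the diene and should push the barrier up somewhat. The forecaster thought that this placement of the formyl group is the less polarised one and would cost a bit extra. It expected further small penalties from the exo approach and from the s-cis enal. For the reaction energy, the forecaster argued that trading two pi bonds for two sigma bonds should release plenty of energy.

Convention for everything below: the level is ωB97M-V/def2-TZVP//B3LYP-D3(BJ)/def2-SVP in the gas phase and the energies are given in electronic energy, unless something else is named; a barrier is counted from the separated molecules. For this saddle point the calculation finds a barrier of 13.6 kcal/mol in electronic energy above the separated molecules at ωB97M-V/def2-TZVP//B3LYP-D3(BJ)/def2-SVP in the gas phase. On the height of the climb, the blind forecast of 19.0 kcal/mol for the barrier in electronic energy above the separated molecules at ωB97M-V/def2-TZVP//B3LYP-D3(BJ)/def2-SVP in the gas phase was 5.4 kcal/mol too high. Across the step as a whole comes a reaction energy of -30.6 kcal/mol in electronic energy between the separate, relaxed molecules of the two sides at ωB97M-V/def2-TZVP//B3LYP-D3(BJ)/def2-SVP in the gas phase. The blind forecast of -33.0 kcal/mol for the reaction energy in electronic energy between the separate, relaxed molecules of the two sides at ωB97M-V/def2-TZVP//B3LYP-D3(BJ)/def2-SVP in the gas phase was 2.4 kcal/mol too low.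

Now the same saddle point quoted at other levels: keeping the structures of the saddle point and of the minima on both sides as B3LYP-D3(BJ)/def2-SVP gave them, the barrier in electronic energy above the separated molecules in the gas phase is 7.1 kcal/mol at B3LYP-D3(BJ)/def2-SVP, 8.2 kcal/mol at PBE0-D3(BJ)/def2-TZVP, 15.8 kcal/mol at ωB97X-D/def2-TZVP and 13.6 kcal/mol at ωB97M-V/def2-TZVP. Against the geometry's own level, in electronic energy in the gas phase, the change from B3LYP-D3(BJ)/def2-SVP to PBE0-D3(BJ)/def2-TZVP//B3LYP-D3(BJ)/def2-SVP raises the barrier, counted from the separated molecules, by 1.1 kcal/mol. Likewise, in electronic energy in the gas phase, the change from B3LYP-D3(BJ)/def2-SVP to ωB97X-D/def2-TZVP//B3LYP-D3(BJ)/def2-SVP raises the barrier, counted from the separated molecules, by 8.7 kcal/mol.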